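What the forecaster could see: the structures, the bonds that change, the level, the medium and the question. What it could not see: any number from the calculation. So these notes start where it started, with the drawing.

The step as drawn is `Brc1ccc([C:8]#[N+:9][S-:3])cc1.CS[CH:4]=[CH2:7]>>CS[C@@H:4]1[S:3][N:9]=[C:8](c2ccc(Br)cc2)[CH2:7]1`. As drawn, from left to right, this step is a 1,3-dipolar cycloaddition of a nitrile sulfide to an alkene. Partner A is `[S-:3][N+:9]#[C:8]c1ccc(Br)cc1`, which bears S3, C8 and N9, and partner B is `[CH2:7]=[CH:4]SC`, which bears C4 and C7.

Reading partner A along its chain: S3 sits at the end, bound to N9, and N9 is triple-bonded to C8, which carries the bromophenyl ring. Partner A is drawn with a formal positive charge on N9 and a formal negative charge on S3, and the product carries neither. In partner B, C4 bears the methylthio group and C7 is the bare methylene end. The new bonds are C8-C7 and S3-C4. In the drawn product C7-C4 drops to a single bond and C8-N9 is drawn double. The product is a five-membered ring of one sulfur, one nitrogen and three carbons, with the bromophenyl ring and the methylthio group as its substituents.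

Three questions to carry along: how high is the climb from the complex, how long are the two forming contacts at the saddle point, and where does that saddle point sit on the path?

The forecaster reasoned that the sulfur of the methylthio group would donate strongly by conjugation and make C7 the electron-rich end of the alkene. It expected the electron flow to be biased in that direction. It guessed a clearly uneven transition state, with C8-C7 the tighter contact and S3-C4 stretched out, since it assumed a longer equilibrium length for a sulfur-carbon bond. The forecaster judged nitrile sulfides to be reactive dipoles and the alkene to be activated by its donor. The forecaster reasoned that two new bonds would release a large amount of energy. It inferred from these points a definite figure for the barrier above the complex of the two partners. It expected the same release of energy to place the transition state early, with both forming bonds still long.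

Now the energies: what follows is enthalpy at ωB97M-V/def2-TZVP on geometries from B3LYP-D3(BJ)/def2-SVP in the gas phase wherever nothing else is named, with each barrier counted from the complex of the two partners. For the step as a whole the calculation has a reaction energy of -43.8 kcal/mol in enthalpy between the minima at the two ends of the path at ωB97M-V/def2-TZVP//B3LYP-D3(BJ)/def2-SVP in the gas phase. And the climb? On the geometries optimised at B3LYP-D3(BJ)/def2-SVP, the saddle point's and those of the minima on both sides, the barrier in enthalpy above the complex of the two partners in the gas phase comes to 10.7 kcal/mol at B3LYP-D3(BJ)/def2-SVP, 11.2 kcal/mol at B3LYP/6-31G(d), 9.7 kcal/mol at B3LYP-D3(BJ)/6-31G(d), 14.5 kcal/mol at M06-2X/def2-TZVP and 14.3 kcal/mol at ωB97M-V/def2-TZVP. The blind forecast of 12.0 kcal/mol for the barrier in enthalpy above the complex of the two partners at ωB97M-V/def2-TZVP//B3LYP-D3(BJ)/def2-SVP in the gas phase was 2.3 kcal/mol too low.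

Worth keeping beside the energies: the frontier orbitals of the two partners. Partner A has the HOMO of partner A at -5.9 eV at B3LYP-D3(BJ)/def2-SVP and the LUMO of partner A at -2.2 eV at B3LYP-D3(BJ)/def2-SVP. Partner B has the HOMO of partner B at -5.8 eV at B3LYP-D3(BJ)/def2-SVP and the LUMO of partner B at 0.1 eV at B3LYP-D3(BJ)/def2-SVP. Which pairing of filled and empty orbitals lies closer? The gap from the HOMO of partner B to the LUMO of partner A at B3LYP-D3(BJ)/def2-SVP, 3.6 eV, is smaller than the gap from the HOMO of partner A to the LUMO of partner B at B3LYP-D3(BJ)/def2-SVP, 5.9 eV.

For anything on charge or bond order, the charges are IAO charges and the bond orders are of Wiberg's kind, in the IAO basis, at B3LYP-D3(BJ)/def2-SVP. How much charge has crossed between the partners at the saddle point? Partner B has given up 0.06 e of charge at the transition state, and partner A has taken up 0.06 e of charge at the transition state. The sulfur terminus shows a charge of -0.11 e on S3 at the reactant end of the path, then a charge of -0.03 e on S3 at the transition state. The nitrile carbon shows a charge of 0.13 e on C8 at the reactant end of the path, then a charge of 0.11 e on C8 at the transition state.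

Now the saddle point itself, and the new carbon-carbon bond. The optimised structure has C8-C7 at 2.21 Å. The forecast of 2.22 Å for C8-C7 was 0.01 Å too long, which counts as a hit. The sulfur-carbon contact appears as S3-C4 at 3.00 Å. The forecast of 2.72 Å for S3-C4 was 0.28 Å too short. For comparison, the finished ring has C8-C7 at 1.52 Å at the product end of the path and S3-C4 at 1.86 Å.

How far have the bonds changed at the saddle point? The bond order of S3-C4 at the transition state, 0.18, is smaller than that of C8-C7, 0.30. The two bonds drawn as multiple in the partners stand at a bond order of 2.12 for C8-N9 at the transition state and a bond order of 1.61 for C7-C4. C8-C7 stands at 30% of its change in bond order, and S3-C4 stands at 19% of its change in bond order. On average the two forming bonds stand at 25% of their change in bond order. Along the path the bonds change in one stage. As for where the saddle point sits on the path, the blind forecast that the transition state would be early holds: this is an early transition state.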